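`CO[C:2]([C:9](C)=[CH2:6])=[CH2:7].[CH2:3]=[O:5]>>CO[C:2]1=[C:9](C)[CH2:6][CH2:3][O:5][CH2:7]1`

`COC(=O)[C:2]([C:9](C)=[CH2:6])=[CH2:7].[CH2:3]=[O:5]>>COC(=O)[C:2]1=[C:9](C)[CH2:6][CH2:3][O:5][CH2:7]1`

Each of the two reactions drawn here, read from left to right, is a hetero-Diels-Alder reaction of a diene with a heterodienophile.

Formaldehyde, with its carbon C3 and its oxygen O5, is the heterodienophile in the methoxy member and in the methoxycarbonyl member alike. Each diene is a chain of four carbons, C6, C9, C2 and C7, in which C6 and C9 are doubly bonded, as are C2 and C7, and each has a methyl group on C9. In both members two bonds form: C6-C3 forms between a methylene end of the diene and the carbon of formaldehyde, and C7-O5 forms between the other methylene end and the oxygen. No pair of bonded atoms comes apart. C6-C9 drops to a single bond, C2-C7 drops to a single bond, C3-O5 drops to a single bond, and C9-C2 rises to a double bond. The one group that differs stands on C2: the methoxy member carries a methoxy group there, attached through its oxygen, and the methoxycarbonyl member carries a methoxycarbonyl group, attached through its carbonyl carbon. C2 forms no new bond itself and lies next to C7, which does. Each product is a six-membered ring of C2, C9, C6, C3, O5 and C7, with the methyl group on C9 and the varied group on C2.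

A gap is called only where it is larger than 1.0 kcal/mol; each structure is the one optimised at B3LYP-D3(BJ)/def2-SVP, whatever the level of its energy; the kind of energy and the medium stay the same throughout: electronic energy, in the gas phase; either member's barrier starts from the separated molecules. The methoxy member comes to a barrier of 25.7 kcal/mol at M06-2X/def2-TZVP, the methoxycarbonyl member to one of 17.7 kcal/mol, a gap of 8.0 kcal/mol with the methoxycarbonyl member as the lower. The methoxy member's barrier stands at 25.5 kcal/mol and the methoxycarbonyl member's at 17.8 kcal/mol at ωB97M-V/def2-TZVP, a gap of 7.7 kcal/mol with the methoxycarbonyl member as the lower. From M06-2X/def2-TZVP to ωB97M-V/def2-TZVP the methoxy member's barrier moves by -0.2 kcal/mol and the methoxycarbonyl member's by +0.1 kcal/mol; the methoxycarbonyl member's barrier less the methoxy member's makes a gap of -8.0 kcal/mol before the change and of -7.7 kcal/mol after, a move of 0.3 kcal/mol. Taking the counted pairs of the class together, 527 pairs of 530 reactions, a single barrier moves by a median of 0.5 kcal/mol, the gap of a pair by a median of 0.2 kcal/mol, signs left aside; eight of ten gaps stay within 0.4 kcal/mol; of the 379 pairs whose gap is called at M06-2X/def2-TZVP, the order at ωB97M-V/def2-TZVP is the same in 361, the reverse in none and too close to call in 18; this pair is one of those counted. For a further pair of this class, the gap at M06-2X/def2-TZVP stands for the gap at ωB97M-V/def2-TZVP, give or take 0.4 kcal/mol in eight cases of ten; a single barrier is another matter: its median move, 0.5 kcal/mol, is at least twice the gap's, 0.2 kcal/mol; these numbers are on the change of level alone, not on how true either level is. This pair's own move of the gap, 0.3 kcal/mol, lies within the 0.4 kcal/mol that covers eight cases of ten; the order of the two holds, with the methoxycarbonyl member the lower at M06-2X/def2-TZVP as at ωB97M-V/def2-TZVP.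

How often such an estimate holds was counted on some computed cases of the class; for further cases it may hold less often.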